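`C=C[N:7]=[N+:8]=[N-:3].CCO[C:6]1=[CH:4]CCC1`

Start with what is drawn. The azide carries a vinyl group on N7, with N8 in the middle holding the formal plus charge and N3 at the bare end holding the formal minus. The other partner is a five-membered carbon ring with one double bond. That double bond joins C6 and C4. C6 bears an ethoxy group and C4 bears one hydrogen. The step as drawn is `C=C[N:7]=[N+:8]=[N-:3].CCO[C:6]1=[CH:4]CCC1>>C=C[N:7]1[N:8]=[N:3][C@@H:4]2CCC[C@:6]12OCC`.

As drawn, from left to right, this step is a 1,3-dipolar cycloaddition of an azide to an alkene. N7-C6 and N3-C4 are new bonds; C6-C4 and N7-N8 each drop to a single bond. The new ring runs through N7, N8, N3, C4 and C6.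

The forecaster reasoned that the ethoxy group would make C4 the nucleophilic end of the alkene, ready to bond to N3. It reasoned that the vinyl group on N7 would lower the azide's empty orbital and give a good orbital match with an electron-rich alkene. The forecaster argued that the fully substituted C6 and the bending of the azide would work against this. The forecaster expected these influences to leave the barrier below that of an unactivated alkene. For the overall energy change, the forecaster reasoned that two strong sigma bonds would replace one alkene pi bond and one pi-type bond of the azide. The forecaster expected a downhill step, and it judged that the lost azide stabilisation and the new quaternary carbon would temper the gain.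

To put a figure on the climb, unless the sentence names something else, read every energy as electronic energy at ωB97M-V/def2-TZVP on geometries from B3LYP-D3(BJ)/def2-SVP in the gas phase and every barrier as measured from the separated molecules. The calculation finds a 19.1 kcal/mol barrier in electronic energy above the separated molecules at ωB97M-V/def2-TZVP//B3LYP-D3(BJ)/def2-SVP in the gas phase for this step. The blind forecast of 19.0 kcal/mol for the barrier in electronic energy above the separated molecules at ωB97M-V/def2-TZVP//B3LYP-D3(BJ)/def2-SVP in the gas phase lies 0.1 kcal/mol under the calculated value and counts as a hit.

Zero-point energy is the energy of vibration that a molecule holds even in its lowest state. With that term in, the saddle point stands at a 20.1 kcal/mol barrier in electronic energy with zero-point energy above the separated molecules at ωB97M-V/def2-TZVP//B3LYP-D3(BJ)/def2-SVP in the gas phase. Enthalpy brings a 19.5 kcal/mol barrier in enthalpy above the separated molecules at ωB97M-V/def2-TZVP//B3LYP-D3(BJ)/def2-SVP in the gas phase. Going from electronic energy to enthalpy at B3LYP-D3(BJ)/def2-SVP in the gas phase moves the barrier, counted from the separated molecules, by 0.4 kcal/mol: the two values count as about the same.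

Free energy comes next, with a 32.9 kcal/mol barrier in free energy (harmonic, 1 atm) above the separated molecules at ωB97M-V/def2-TZVP//B3LYP-D3(BJ)/def2-SVP in the gas phase. Going from electronic energy to free energy (harmonic, 1 atm) at B3LYP-D3(BJ)/def2-SVP in the gas phase raises the barrier, counted from the separated molecules, by 13.8 kcal/mol. Changing how the low modes are treated gives a 33.7 kcal/mol barrier in free energy (low modes after Grimme, 1 atm) above the separated molecules at ωB97M-V/def2-TZVP//B3LYP-D3(BJ)/def2-SVP in the gas phase. The standard state is the remaining setting: the harmonic treatment gives a 31.1 kcal/mol barrier in free energy (harmonic, 1 M) above the separated molecules at ωB97M-V/def2-TZVP//B3LYP-D3(BJ)/def2-SVP in the gas phase, and the low-mode treatment gives a 31.9 kcal/mol barrier in free energy (low modes after Grimme, 1 M) above the separated molecules at ωB97M-V/def2-TZVP//B3LYP-D3(BJ)/def2-SVP in the gas phase. Going from electronic energy to free energy (low modes after Grimme, 1 M) at B3LYP-D3(BJ)/def2-SVP in the gas phase raises the barrier, counted from the separated molecules, by 12.8 kcal/mol.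

Now keep the structures and change the method: on the geometries optimised at B3LYP-D3(BJ)/def2-SVP, the saddle point's and those of the minima on both sides, the barrier in electronic energy above the separated molecules in the gas phase comes to 11.2 kcal/mol at B3LYP-D3(BJ)/def2-SVP, 9.6 kcal/mol at B3LYP-D3(BJ)/6-31G(d), 15.9 kcal/mol at B3LYP-D3(BJ)/def2-TZVP and 19.1 kcal/mol at ωB97M-V/def2-TZVP. Taken in turn, going from B3LYP-D3(BJ)/def2-SVP to B3LYP-D3(BJ)/6-31G(d)//B3LYP-D3(BJ)/def2-SVP, in electronic energy in the gas phase, lowers the barrier, counted from the separated molecules, by 1.6 kcal/mol. Likewise, going from B3LYP-D3(BJ)/def2-SVP to B3LYP-D3(BJ)/def2-TZVP//B3LYP-D3(BJ)/def2-SVP, in electronic energy in the gas phase, raises the barrier, counted from the separated molecules, by 4.7 kcal/mol.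

The step leads to the product `C=CN1N=N[C@@H]2CCC[C@@]21OCC`. The path has a -31.5 kcal/mol reaction energy in electronic energy between the minima at the two ends of the path at ωB97M-V/def2-TZVP//B3LYP-D3(BJ)/def2-SVP in the gas phase. It also has a -26.0 kcal/mol reaction energy in electronic energy between the minima at the two ends of the path at B3LYP-D3(BJ)/def2-SVP in the gas phase. The two sides show a -36.8 kcal/mol reaction energy in electronic energy between the separate, relaxed molecules of the two sides at ωB97M-V/def2-TZVP//B3LYP-D3(BJ)/def2-SVP in the gas phase. The blind forecast of -30.0 kcal/mol for the reaction energy in electronic energy between the separate, relaxed molecules of the two sides at ωB97M-V/def2-TZVP//B3LYP-D3(BJ)/def2-SVP in the gas phase lies 6.8 kcal/mol over the calculated value.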